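I start with the drawing: `COC(=O)[N:8]=[N+:4]=[N-:2].CC(=O)N[CH:3]=[CH2:7]>>COC(=O)[N:8]1[N:4]=[N:2][CH2:7][C@H:3]1NC(C)=O`. N8 is the azide nitrogen that carries the methyl ester group. N4 is the middle nitrogen, with the positive formal charge. N2 is the end nitrogen, with the negative formal charge and no substituent. On the other partner, C3 and C7 share the double bond. C3 bears the acetylamino group through its nitrogen, and C7 is a bare methylene end.

Now I pair the atoms. Two bonds form, N8-C3 and N2-C7. So the nitrogen with the ester group goes to the carbon with the acetylamino group, and the bare end nitrogen goes to the methylene end. C3-C7 drops to a single bond. N8-N4 drops to a single bond. Nothing leaves: every atom on the left reappears on the right. The step drawn here, read from left to right, is a 1,3-dipolar cycloaddition of an azide to an alkene.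

I fix the structures next. The saddle point and the minima on both sides were optimised at B3LYP-D3(BJ)/def2-SVP. At the saddle point the reacting atoms form a ring of five atoms. Every other level is a single point on those structures.

That leaves open questions. How high is this barrier? How far does its number differ from level to level? What is the reaction energy at each level?

I settle the convention now. The setting, unless another is named: electronic energy, B3LYP-D3(BJ)/def2-SVP, the gas phase, with a barrier measured from the separated molecules.

I order the other levels by basis set. Two of them share a basis set, so I take that pair at the start and the third level behind it. Going from B3LYP-D3(BJ)/def2-SVP to M06-2X/6-311+G(d,p)//B3LYP-D3(BJ)/def2-SVP, in electronic energy in the gas phase, raises the barrier, counted from the separated molecules, by 7.1 kcal/mol. Now the second level of the pair: going from B3LYP-D3(BJ)/def2-SVP to ωB97X-D/6-311+G(d,p)//B3LYP-D3(BJ)/def2-SVP, in electronic energy in the gas phase, raises the barrier, counted from the separated molecules, by 6.8 kcal/mol. Then the level with the other basis set: going from B3LYP-D3(BJ)/def2-SVP to ωB97M-V/def2-TZVP//B3LYP-D3(BJ)/def2-SVP, in electronic energy in the gas phase, raises the barrier, counted from the separated molecules, by 8.0 kcal/mol.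

Those are shifts. I still need the barriers themselves. The geometry's own level carries an 11.9 kcal/mol barrier at B3LYP-D3(BJ)/def2-SVP in the gas phase, in electronic energy, above the separated molecules. In the same order of levels, I write down a 19.0 kcal/mol barrier at M06-2X/6-311+G(d,p)//B3LYP-D3(BJ)/def2-SVP in the gas phase, in electronic energy, above the separated molecules. Beside it goes an 18.7 kcal/mol barrier at ωB97X-D/6-311+G(d,p)//B3LYP-D3(BJ)/def2-SVP in the gas phase, in electronic energy, above the separated molecules. The third single point brings a 19.9 kcal/mol barrier at ωB97M-V/def2-TZVP//B3LYP-D3(BJ)/def2-SVP in the gas phase, in electronic energy, above the separated molecules.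

Now the far end of the path, the ring of the drawn product `COC(=O)N1N=NC[C@H]1NC(C)=O` against the two starting molecules. The calculation assigns a -27.3 kcal/mol reaction energy at B3LYP-D3(BJ)/def2-SVP in the gas phase, in electronic energy, between the separate, relaxed molecules of the two sides. I keep the same order and note a -31.1 kcal/mol reaction energy at M06-2X/6-311+G(d,p)//B3LYP-D3(BJ)/def2-SVP in the gas phase, in electronic energy, between the separate, relaxed molecules of the two sides. Next I enter a -30.5 kcal/mol reaction energy at ωB97X-D/6-311+G(d,p)//B3LYP-D3(BJ)/def2-SVP in the gas phase, in electronic energy, between the separate, relaxed molecules of the two sides. I close on a -30.5 kcal/mol reaction energy at ωB97M-V/def2-TZVP//B3LYP-D3(BJ)/def2-SVP in the gas phase, in electronic energy, between the separate, relaxed molecules of the two sides.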